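Seeing two double bonds drawn side by side, the forecaster thought at once of a thermal closure of two pi bonds into a small ring, and it reasoned that such a closure is electronically disfavoured. Let us put the structures on the board before we go on with that. The whole change is `C[C:2](O)=[O:6].[H]/[N:5]=[N:8]/N>>C[C:2]1(O)[O:6][NH:5][N:8]1N`, and partner A is `C[C:2](=[O:6])O`, which bears C2 and O6, and partner B is `[H]/[N:5]=[N:8]/N`, which bears N5 and N8. As drawn, C2 carries a methyl group and a hydroxyl group, and N8 carries an amino group, while N5 carries only a hydrogen. Two new bonds close the ring: C2-N8 forms and O6-N5 forms. The product `CC1(O)ONN1N` is a ring of four atoms, one carbon, one oxygen and two nitrogens.

Now back to the reasoning from the structures alone. The forecaster argued that the hydroxyl and methyl groups donate into the carbonyl group, so that C2 should be a reluctant electrophile. It reasoned that the amino group pushes its lone pair toward N5, so that the attack of N8 on carbon would get no strong help. The closing of oxygen onto nitrogen was expected to make a weak bond against lone-pair repulsion. From all this the forecaster concluded that the barrier should be high for a cycloaddition. The forecaster judged that the ring product would lie above the reactants or near them in energy, and that this should push the transition state toward the product side. It also expected the carbon-nitrogen contact to be the tighter of the two, with the oxygen-nitrogen contact somewhat wider, and both should be fairly compact.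

We turn to the optimised saddle point, where the reacting atoms form a ring of four atoms. We begin with the geometry. On the carbon side, the structure has C2-N8 measuring 1.52 Å at the transition state, to be set beside C2-N8 measuring 1.49 Å at the product end of the path. The blind forecast of 1.80 Å for C2-N8 at the transition state was 0.28 Å too long. Across the ring we find O6-N5 measuring 1.93 Å, and the path ends with O6-N5 measuring 1.47 Å at the product end of the path. For this second contact, the blind forecast of 2.00 Å for O6-N5 at the transition state was 0.07 Å too long, which counts as a hit.

Lengths are one view of how far things have come; bond orders are another. A word on definitions: bond orders are Wiberg bond orders in the IAO basis and charges are IAO charges, at B3LYP-D3(BJ)/def2-SVP. In these terms, C2-N8 has covered 92% of the way to its product bond order at the transition state, and O6-N5 has covered 56% of the way to its product bond order. Averaging over the pair, the two forming bonds have made 74% of their change in bond order on average. On the position along the path, the blind forecast that the transition state would be late holds: the transition state is late.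

What does it cost to get there? We fix our convention: energies are given in electronic energy at M06-2X/def2-TZVP//B3LYP-D3(BJ)/def2-SVP in the gas phase, unless something else is named, and a barrier is counted from the separated molecules. We can split the climb into what each molecule pays to be bent and what the two get back from each other. By that bookkeeping, the 46.7 kcal/mol of electronic energy to distort partner A, the 31.9 kcal/mol of electronic energy to distort partner B and the electronic interaction energy of -2.3 kcal/mol between them add up to the barrier of 76.3 kcal/mol in electronic energy above the separated molecules at B3LYP-D3(BJ)/def2-SVP in the gas phase. With the better energy on the same geometry, the calculation arrives at a barrier of 83.5 kcal/mol in electronic energy above the separated molecules at M06-2X/def2-TZVP//B3LYP-D3(BJ)/def2-SVP in the gas phase. As to the height, the blind forecast of 42.0 kcal/mol for the barrier in electronic energy above the separated molecules at M06-2X/def2-TZVP//B3LYP-D3(BJ)/def2-SVP in the gas phase was 41.5 kcal/mol too low.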